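Here is the step on the board, and I want you to read it from left to right with me: `CC(=O)OC[CH2:6][S:7][S@@:2](C(C)C)=[O:1]>>CC(=O)OC[CH:6]=[S:7].CC(C)[S:2][OH:1]`.

The forecaster pictured O1 on S2 reaching back to H6 on C6 in a cyclic transition state of five atoms. The forecaster reasoned that S7-S2 would break as H6 moved across to O1, and that C6 and S7 would end up doubly bonded.

As drawn, from left to right, this step is a syn elimination of a thiosulfinate over five centres, giving a thiocarbonyl compound and a sulfenic acid.

Before going on, check the drawing for yourself. Name the five atoms of that ring: H6, C6, S7, S2 and O1. On the drawing, H6-O1 forms, while H6-C6 and S7-S2 break. C6-S7 rises to a double bond and S2-O1 drops to a single bond. The isopropyl group stays on S2 throughout, and the ester group stays on the carbon next to C6.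

What should such a step cost, if all you have is the structures? The forecaster argued that a sulfur-sulfur bond would be longer and weaker than a carbon-sulfur bond, and that breaking it should therefore cost less. It reasoned that the sulfinyl partner on S7 would withdraw electrons and make H6 cheaper to transfer. The forecaster concluded that the barrier should lie well below that of a simple sulfoxide elimination.

And where on the path should the transition state come? The forecaster judged the new carbon-sulfur pi bond to be weak. It inferred that the transition state should come not very early. The forecaster concluded that the transition state should be central, with H6 roughly midway between C6 and O1. The forecaster guessed a figure for the barrier and a length for each of H6-C6 and H6-O1.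

Now you can turn to the calculation, and energies come next. Unless something else is named, an energy here is an electronic energy at PBE0-D3(BJ)/def2-TZVP on geometries from B3LYP-D3(BJ)/def2-SVP in the gas phase and a barrier is counted from the minimum at the reactant end of the path.

How high is the barrier? The calculation gives a 24.2 kcal/mol barrier at PBE0-D3(BJ)/def2-TZVP//B3LYP-D3(BJ)/def2-SVP in the gas phase, in electronic energy, above the minimum at the reactant end of the path. The blind forecast of 27.0 kcal/mol for the barrier in electronic energy above the minimum at the reactant end of the path at PBE0-D3(BJ)/def2-TZVP//B3LYP-D3(BJ)/def2-SVP in the gas phase proved 2.8 kcal/mol too high.

And the two ends of the path? Between them the calculation places a 20.4 kcal/mol reaction energy at PBE0-D3(BJ)/def2-TZVP//B3LYP-D3(BJ)/def2-SVP in the gas phase, in electronic energy, between the minima at the two ends of the path.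

What does the saddle point itself look like? It has a single imaginary frequency of 1161i cm-1, and its geometry shows an angle H6-C6-S7-S2 of 0° at the transition state.

Which motion makes up that mode? Of the stretching of the three forming and breaking bonds in the imaginary mode, H6-C6 makes up 54%. Of the stretching of the three forming and breaking bonds in the imaginary mode, H6-O1 makes up 46%. Of the stretching of the three forming and breaking bonds in the imaginary mode, S7-S2 makes up 0%.

Where does H6 sit? Take the bond to carbon, with H6-C6 at 1.11 Å at the reactant end of the path and H6-C6 at 1.42 Å at the transition state. The forecast of 1.35 Å for H6-C6 proved 0.07 Å too short, which counts as a hit.

On the oxygen side stand H6-O1 at 0.98 Å at the product end of the path and H6-O1 at 1.19 Å at the transition state. The forecast of 1.30 Å for H6-O1 proved 0.11 Å too long.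

The bond between the two sulfur atoms shows S7-S2 at 2.22 Å at the reactant end of the path and S7-S2 at 2.56 Å at the transition state.

Lengths are one measure, and bond orders are another. Here the bond orders are of Wiberg's kind, in the IAO basis and the charges are IAO charges, at B3LYP-D3(BJ)/def2-SVP. At the saddle point you find an H6-O1 bond order of 0.49 at the transition state, an H6-C6 bond order of 0.39 and an S7-S2 bond order of 0.44. Beside these stand a C6-S7 bond order of 1.36 and an S2-O1 bond order of 1.08.

What about the atoms at the heart of the ring? The migrating hydrogen has a charge of 0.16 e on H6 at the reactant end of the path and a charge of 0.25 e on H6 at the transition state. The oxygen has a charge of -0.80 e on O1 at the reactant end of the path and a charge of -0.64 e on O1 at the transition state. The sulfur that carries it has a charge of 0.92 e on S2 at the reactant end of the path and a charge of 0.66 e on S2 at the transition state.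

So how far has each bond come? H6-O1 has covered 61% of the way to its product bond order. H6-C6 has covered 57% of the way to its product bond order. S7-S2 has covered 50% of the way to its product bond order. At the transition state, H6-O1 and H6-C6 are about equally far along. The three forming and breaking bonds have made 56% of their change in bond order on average at the transition state. The blind forecast that the transition state would be central holds: the transition state is central.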